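`C/[N+:4]([CH2-:1])=[CH:6]/[C:7](C)=O.COC(=O)OC[C:8]#[CH:2]`

Seen with no calculation at hand, the structures draw attention at once to the nitrogen N4, flanked by the bare anionic carbon C1 and by C6 with its acetyl group, and to the triple bond between C2 and C8 in the other molecule: `C/[N+:4]([CH2-:1])=[CH:6]/[C:7](C)=O.COC(=O)OC[C:8]#[CH:2]>>COC(=O)OC[C:8]1=[CH:2][C@@H:6]([C:7](C)=O)[N:4](C)[CH2:1]1`.

The step drawn here, read from left to right, is a 1,3-dipolar cycloaddition of an azomethine ylide to an alkyne.

Partner A is `[CH2-:1]/[N+:4](C)=[CH:6]\[C:7](C)=O`, which bears C1, N4, C6 and C7, and partner B is `[CH:2]#[C:8]COC(=O)OC`, which bears C2 and C8. Two bonds form, C6-C2 and C1-C8. The product carries a five-membered ring with one nitrogen in it. N4 keeps its methyl group, C6 keeps its acetyl group, and C8 keeps the methylene group that links it to the methyl carbonate.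

The forecaster reasoned that the two ends of the ylide differ. It reasoned that C1 carries no substituent and bears the bulk of the negative charge, so C1 should be the strongly nucleophilic end, but this polarity is probably mistaken, since in such an ylide the negative charge lies mainly on C6 and the acetyl oxygen. Following its premise about C1, the forecaster thought C6 would be softer and less nucleophilic, since conjugation with the acetyl group should pull charge onto oxygen. The forecaster expected the C1-C8 distance at the transition state to be the shorter one, while C6-C2 should stay long. The forecaster reasoned that partner A is a reactive high-energy dipole, so the barrier should be kept down; it reasoned that partner B lacks an activating group, so the barrier should not vanish. The forecaster concluded that the transition state would be early, since both forming distances should stay above normal bond lengths and C6 should stay nearly planar.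

Now to the calculation, and to the saddle point between the separated partners and the ring. Two questions come in turn: how long the forming bonds are at that point, and what the climb to it costs. The optimised structure has a single imaginary frequency of 318i cm-1, and the path has a single stage.

Start with the bond from the acetyl-bearing carbon to the alkyne end that bears hydrogen. The saddle point has C6-C2 at 2.40 Å at the transition state. The forecast of 2.50 Å for C6-C2 is 0.10 Å longer than the calculated value and counts as a hit.

The other new bond runs from the unsubstituted carbon of the ylide to the alkyne carbon that carries the carbonate side chain. Here the structure shows C1-C8 at 2.42 Å. The forecast of 2.25 Å for C1-C8 is 0.17 Å shorter than the calculated value. For comparison, the finished ring has C6-C2 at 1.51 Å at the product end of the path and C1-C8 at 1.51 Å.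

The next question is how much bonding stands at those separations. By bond order is meant the Wiberg bond order in the IAO basis, by charge the IAO charge, at B3LYP-D3(BJ)/def2-SVP. On that measure the saddle point has C6-C2 with a bond order of 0.23 at the transition state and C1-C8 with a bond order of 0.24. The triple bond C2-C8 drops to a double bond over the whole step, and the double bond N4-C6 drops to a single bond. Within the two old frameworks the structure shows C2-C8 with a bond order of 2.56, C6-C7 with a bond order of 1.14 and C1-N4 with a bond order of 1.41.

How far has each forming bond come? C6-C2 stands at 22% of its change in bond order, and C1-C8 stands at 23% of its change in bond order. C1-C8 and C6-C2 are about equally far along at the transition state, and the two forming bonds have made 23% of their change in bond order on average at the transition state. The blind forecast that the transition state would be early holds: this is an early transition state.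

The reaction coordinate gives one more view of the same pair. Of the stretching of the two forming bonds in the imaginary mode, C1-C8 makes up 61%.

The orbitals and the charges come next. Partner A has the HOMO of partner A at -5.2 eV at B3LYP-D3(BJ)/def2-SVP and the LUMO of partner A at -1.3 eV at B3LYP-D3(BJ)/def2-SVP. For partner B the calculation has the HOMO of partner B at -7.7 eV at B3LYP-D3(BJ)/def2-SVP and the LUMO of partner B at 0.3 eV at B3LYP-D3(BJ)/def2-SVP. The gap from the HOMO of partner B to the LUMO of partner A at B3LYP-D3(BJ)/def2-SVP, 6.4 eV, is larger than the gap from the HOMO of partner A to the LUMO of partner B at B3LYP-D3(BJ)/def2-SVP, 5.5 eV. In the charge balance, partner A has given up 0.13 e of charge at the transition state, and partner B has taken up 0.13 e of charge at the transition state.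

What remains is the energy of the whole step. The setting, unless another is named: electronic energy, ωB97M-V/def2-TZVP//B3LYP-D3(BJ)/def2-SVP, the gas phase, with a barrier measured from the separated molecules. Across the whole step the calculation arrives at a reaction energy that comes to -74.0 kcal/mol in electronic energy between the separate, relaxed molecules of the two sides at ωB97M-V/def2-TZVP//B3LYP-D3(BJ)/def2-SVP in the gas phase. The height of the saddle point is the last quantity to settle. With the saddle point and the minima on both sides kept as optimised at B3LYP-D3(BJ)/def2-SVP, the barrier in electronic energy above the separated molecules in the gas phase comes to 3.2 kcal/mol at B3LYP-D3(BJ)/def2-TZVP, 5.1 kcal/mol at ωB97X-D/def2-TZVP and 2.9 kcal/mol at ωB97M-V/def2-TZVP. The blind forecast of 13.0 kcal/mol for the barrier in electronic energy above the separated molecules at ωB97M-V/def2-TZVP//B3LYP-D3(BJ)/def2-SVP in the gas phase lies 10.1 kcal/mol over the calculated value.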